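`C[C@@H:2]1[CH:5]=[CH:7][CH2:6][O:3][S@:4]1=O>>C/[CH:2]=[CH:5]/[CH:7]=[CH2:6].O=[S:4]=[O:3]`

`CC(=O)c1ccc([C@H:2]2[CH:5]=[CH:7][CH2:6][O:3][S@@:4]2=O)cc1>>CC(=O)c1ccc(/[CH:2]=[CH:5]/[CH:7]=[CH2:6])cc1.O=[S:4]=[O:3]`

Read from left to right, both reactions drawn here are of one class: each is a retro-hetero-Diels-Alder loss of sulfur dioxide from a sultine to a diene.

The one change between the two structures is the group on C2: the methyl member has a methyl group there, and the 4-acetylphenyl member has a 4-acetylphenyl group, a benzene ring bonded to C2 with an acetyl group in the para position. Each starting molecule is a six-membered ring made of C2, C5, C7, C6, O3 and S4. C5 and C7 are joined by a double bond. C6 is a methylene carbon bonded to the ring oxygen O3, and S4 carries a second oxygen outside the ring through a double bond. Besides its group, C2 carries one hydrogen.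

In both reactions two bonds break: C2-S4 and C6-O3. No new bond joins atoms that were apart. Within the old ring, C2-C5 rises to a double bond, C7-C6 rises to a double bond, C5-C7 drops to a single bond, and O3-S4 rises to a double bond. The changed group sits directly on a reacting atom, C2, the carbon that parts from sulfur.

Two molecules come out of each reaction. One is sulfur dioxide, made up of S4, O3 and the second oxygen. The other is the diene, an open chain running from C6, now a methylene end, to C2, which keeps the group of its member.

Which barrier is the lower is said only for gaps over 1.0 kcal/mol; the energies in both media rest on the geometries optimised in the gas phase; electronic energy and the level B3LYP-D3(BJ)/def2-SVP apply to every barrier here; a barrier means, for both members, the height above the reactant at its lowest located minimum.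

For the methyl member the barrier in the gas phase is 20.7 kcal/mol, for the 4-acetylphenyl member it is 17.3 kcal/mol: the two lie 3.4 kcal/mol apart, and the 4-acetylphenyl member has the lower barrier.

In a conductor-like polarizable continuum model of toluene one finds a barrier of 20.7 kcal/mol for the methyl member and of 17.6 kcal/mol for the 4-acetylphenyl member: the two lie 3.1 kcal/mol apart, and the 4-acetylphenyl member has the lower barrier.

With the change of medium the methyl member's barrier moves by 0.0 kcal/mol and the 4-acetylphenyl member's by +0.3 kcal/mol; with its sign, as the 4-acetylphenyl member's barrier less the methyl member's, the gap reads -3.4 kcal/mol and then -3.1 kcal/mol: a move of 0.3 kcal/mol.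

Across 289 counted pairs of 249 reactions in this class, the median size of a barrier's move is 0.3 kcal/mol, that of a gap's move 0.2 kcal/mol; 0.5 kcal/mol or less is the move of eight gaps in ten; among the 148 pairs with a called gap in the gas phase the order is the same in the conductor-like model of toluene for 138, the other way round for none and too close to call for 10; this pair is among those counted.

If a further pair of this class is in question, the gap in the conductor-like model of toluene is estimated as the gap in the gas phase, plus or minus 0.5 kcal/mol in eight cases of ten; against a gap's 0.2 kcal/mol, a barrier's own median move is 0.3 kcal/mol: more, but not twice as much; the 0.5 kcal/mol comes from the spread of the gaps' moves and says nothing of the error of the continuum model.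

Here the gap moves by 0.3 kcal/mol, which is within the allowance of 0.5 kcal/mol; and the order stands: the lower barrier is the 4-acetylphenyl member's in the gas phase and in the conductor-like model of toluene.

How often such an estimate holds was counted on some computed cases of the class; for further cases it may hold less often.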